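The reactant `[CH3:8][CH2:5][C:2](C)(N)[O:1]O` carries four different groups on one carbon. C2 bears a methyl group, an amino group, the hydroperoxy group through O1, and an ethyl group made up of the methylene carbon C5 and its terminal methyl carbon C8. In the product `C[C:2]([CH3:8])(N)[CH2:5][O:1]O` the hydroperoxy group stands on C5, and C8 has become a second methyl group on C2. The labelled equation is `C[C:2](N)([O:1]O)[CH2:5][CH3:8]>>C[C:2](N)([CH3:8])[CH2:5][O:1]O`. Two neighbouring carbons therefore exchange one substituent each. C2-O1 breaks and C5-C8 breaks, while C5-O1 forms and C2-C8 forms. The reacting atoms O1, C2, C5 and C8 make up a ring of four atoms at the transition state.

From the structures alone, the forecaster reasoned that the amino group would assist the departure of O1 from C2. It reasoned that C8 could then slide from C5 toward C2, so that C5-C8 would give way ahead of the closing of C5-O1. The forecaster pictured a path in two stages around a single saddle point, with a stretching stage expected to come ahead of a closing stage. The saddle point was expected to lie midway, with the methyl group bridging the two carbons. The forecaster thought the barrier would be set by the exchange of a whole carbon-carbon bond through a bridged arrangement, and it thought that the amino group would ease only the oxygen part.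

Two conventions are needed for the walk along the path. On the bonding measures, by bond order is meant the Wiberg bond order in the IAO basis, by charge the IAO charge. On the energies, what follows is electronic energy at B3LYP-D3(BJ)/def2-SVP in the gas phase wherever nothing else is named, with each barrier counted from the minimum at the reactant end of the path.

The place to look at in the middle of the stretch is the pair of old bonds, one at C2 and one at C5, set beside the two contacts that are to become bonds. In the computed path, 50% into the stretch of the path in which the bonds change, the electronic energy at B3LYP-D3(BJ)/def2-SVP in the gas phase stands at 73.1 kcal/mol above the minimum at the reactant end of the path; C2-C8 is 2.32 Å long (bond order 0.06), C5-O1 is 2.20 Å long (0.07), C5-C8 is 1.78 Å long (0.83), C2-O1 is 2.37 Å long (0.26). Which of the four bonds opens the sequence? For the oxygen and the migrating methyl group at C2, along the path C2-O1 changes before C2-C8. Regarding the two events at C5: the blind forecast that C5-C8 would change before C5-O1 along the path has the numbers leaning in its favour: they put C5-C8 ahead, though not by enough on every measure for a firm call.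

Next comes the question of where the top of the path stands. In the calculation, the transition state comes at 65% of the stretch of the path in which the bonds change. Judged against that position, the blind forecast that the transition state would be central holds: judged by how far the bond changes have come, the transition state is central.

Beyond the top, the atoms to watch are O1 over C5 and C8 over C2, where the new bonds are being made. There, 77% into the stretch of the path in which the bonds change, the electronic energy at B3LYP-D3(BJ)/def2-SVP in the gas phase stands at 80.3 kcal/mol above the minimum at the reactant end of the path; C2-C8 is 2.15 Å long (bond order 0.51), C5-O1 is 1.80 Å long (0.60), C5-C8 is 2.20 Å long (0.20), C2-O1 is 2.47 Å long (0.03). The blind forecast that the path would run in two stages does not hold: the path runs in one stage.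

What remains is the height of the climb. The path's own level yields a barrier in electronic energy above the minimum at the reactant end of the path at B3LYP-D3(BJ)/def2-SVP in the gas phase that comes to 89.6 kcal/mol. A single-point energy on the same geometries gives a barrier in electronic energy above the minimum at the reactant end of the path at ωB97M-V/def2-TZVP//B3LYP-D3(BJ)/def2-SVP in the gas phase that comes to 92.0 kcal/mol. As to the height, the blind forecast of 45.0 kcal/mol for the barrier in electronic energy above the minimum at the reactant end of the path at B3LYP-D3(BJ)/def2-SVP in the gas phase lies 44.6 kcal/mol under the calculated value.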